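What could the forecaster see, and what was hidden? It had the drawn structures, the list of bonds that change, and the question. It had no energy, no distance and no bond order. The reactant `C[C:7]1(C)[C:8](=[O:1])[CH2:4][NH:3]1` is a ring of four atoms: C7, which carries two methyl groups, the carbonyl carbon C8 with its oxygen O1, the methylene carbon C4, and the nitrogen N3. On the product side stand `[O+:1]#[C-:8]` and `C[C+:7](C)[NH:3][CH2-:4]`. C7-C8 breaks and C4-C8 breaks, so C8 leaves with O1, and the chain of C7, N3 and C4 stays behind, drawn with a positive charge on C7 and a negative charge on C4.

What did the forecaster make of that? The forecaster reasoned that no new bond is made in the fragment left behind, and it reasoned that the open charged chain would be costly in energy. It therefore expected a demanding climb and a transition state lying toward the product side. On the two breaking bonds, the forecaster argued that they should differ. Positive charge growing on C7 was expected to find support from the two methyl groups and from the lone pair of N3. The forecaster thought that negative character on the plain methylene C4 would find less support. It therefore expected C7-C8 to be the more stretched of the two at the saddle point, and it expected C4-C8 to have moved less.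

What has to be known before any of this can be judged? The geometry comes before the energy. The calculation starts with a C7-C8 distance of 1.54 Å at the reactant end of the path and a C4-C8 distance of 1.53 Å. At the saddle point it gives lengths of 2.15 Å for C7-C8 and 2.15 Å for C4-C8 at the transition state. Is this a true saddle point? The calculation finds a single imaginary frequency of 369i cm-1, and the path runs in one stage.

Distances say where the atoms are; how much bonding remains is a separate question, and it needs a convention: bond orders are Wiberg bond orders in the IAO basis and charges are IAO charges. By that count, the bond order of C7-C8 at the transition state, 0.38, and that of C4-C8, 0.42, are about the same. How evenly do the two bonds go? The calculation gives a synchronicity of 0.98 at the transition state, and on average the two breaking bonds stand at 60% of their change in bond order at the transition state. What of the bonds that stay in the chain? The calculation gives a C7-N3 bond order of 1.20 and an N3-C4 bond order of 1.20, while the departing fragment shows a C8-O1 bond order of 2.20. Does charge build up on C7? There the calculation gives 0.09 e on C7 at the reactant end of the path and 0.08 e on C7 at the transition state. For C4 it gives -0.20 e on C4 at the reactant end of the path and -0.27 e on C4 at the transition state.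

Now the energy, which again needs its terms fixed: the level is B3LYP-D3(BJ)/def2-SVP in the gas phase and the energies are given in electronic energy, unless something else is named; a barrier is counted from the minimum at the reactant end of the path. How high is the climb, and how much does the answer depend on the method? According to the calculation, on this one geometry the barrier in electronic energy above the minimum at the reactant end of the path in the gas phase comes to 41.1 kcal/mol at M06-2X/def2-TZVP, 43.7 kcal/mol at ωB97M-V/def2-TZVP and 38.4 kcal/mol at B3LYP-D3(BJ)/def2-SVP. Where does the path end? The calculation gives a reaction energy of 28.4 kcal/mol in electronic energy between the minima at the two ends of the path at B3LYP-D3(BJ)/def2-SVP in the gas phase.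

That leaves the guesses, one by one. On the bond at the carbon with the methyl groups, the blind forecast of 2.25 Å for C7-C8 at the transition state came out 0.10 Å too long, which counts as a hit. On the bond at the methylene carbon, the forecast of 1.95 Å for C4-C8 came out 0.20 Å too short. On the place of the saddle point along the path, the blind forecast that the transition state would be late does not hold: the saddle point is central. On the height, the blind forecast of 48.0 kcal/mol for the barrier in electronic energy above the minimum at the reactant end of the path at B3LYP-D3(BJ)/def2-SVP in the gas phase came out 9.6 kcal/mol too high.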